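`Br[C:7]#[N+:6][O-:3].COC(=O)[C:4]1=[CH:5]CCC1=O`

Two bonds have to be made: C7-C5 forms and O3-C4 forms. No bond is cut outright. The reactants are `Br[C:7]#[N+:6][O-:3]`, in which O3, N6 and C7 stand in a row with bromine on C7, and `COC(=O)[C:4]1=[CH:5]CCC1=O`, a cyclopentenone whose ring double bond joins C4 and C5. C4 bears the methyl ester group and is the neighbour of the ketone carbon; C5 bears a hydrogen. As drawn, C7-N6 drops to a double bond, and C5-C4 drops to a single bond. The product `COC(=O)[C@@:4]12C(=O)CC[C@@H:5]1[C:7](Br)=[N:6][O:3]2` holds a new ring of five atoms, O3, N6, C7, C5 and C4, fused to the carbocycle along C4 and C5, with bromine still on C7 and the ester group on the carbon that now carries O3. At the saddle point the reacting atoms form a ring of five atoms, with a carbonyl group turned s-cis to the reacting double bond beside it.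

The saddle point and the minima on both sides were optimised at B3LYP-D3(BJ)/def2-SVP in the gas phase; the two other levels are single points on those structures. What does the step cost from the separated molecules? How does the value differ when the basis set alone is exchanged, and how when another level, with a new functional and the new basis set, is taken? A convention comes before any energy: unless something else is named, an energy here is an electronic energy at B3LYP-D3(BJ)/def2-SVP in the gas phase, and a barrier is counted from the separated molecules.

The shifts are told ahead of the barriers. With the basis set exchanged, the calculation finds that in electronic energy in the gas phase, the change from B3LYP-D3(BJ)/def2-SVP to B3LYP-D3(BJ)/def2-TZVP//B3LYP-D3(BJ)/def2-SVP raises the barrier, counted from the separated molecules, by 3.0 kcal/mol. For the remaining level, in electronic energy in the gas phase, the change from B3LYP-D3(BJ)/def2-SVP to PBE0-D3(BJ)/def2-TZVP//B3LYP-D3(BJ)/def2-SVP raises the barrier, counted from the separated molecules, by 3.2 kcal/mol.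

The barriers themselves come in the same order of levels: keeping the structures of the saddle point and of the minima on both sides as B3LYP-D3(BJ)/def2-SVP gave them, the barrier in electronic energy above the separated molecules in the gas phase is 3.3 kcal/mol at B3LYP-D3(BJ)/def2-SVP, 6.3 kcal/mol at B3LYP-D3(BJ)/def2-TZVP and 6.6 kcal/mol at PBE0-D3(BJ)/def2-TZVP.

The energy of the whole step is a separate matter. The geometry's own level yields a reaction energy of -42.8 kcal/mol in electronic energy between the separate, relaxed molecules of the two sides at B3LYP-D3(BJ)/def2-SVP in the gas phase. The first single point returns a reaction energy of -39.3 kcal/mol in electronic energy between the separate, relaxed molecules of the two sides at B3LYP-D3(BJ)/def2-TZVP//B3LYP-D3(BJ)/def2-SVP in the gas phase. The second single point has a reaction energy of -46.5 kcal/mol in electronic energy between the separate, relaxed molecules of the two sides at PBE0-D3(BJ)/def2-TZVP//B3LYP-D3(BJ)/def2-SVP in the gas phase.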